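In `COC(OC)[CH:1]=[CH2:10]` the reacting carbons are C1 and C10, drawn as a double bond. C10 is a terminal methylene end; C1 carries one hydrogen and sits next to a carbon that bears two methoxy groups. In `C[C:5](=[O:4])[O:6][OH:7]` the outer oxygen O7 holds H7 and is joined through O6 to the carbonyl carbon C5, whose doubly bonded oxygen is O4.

The products are `COC(OC)[C@@H:1]1[CH2:10][O:7]1` and `C[C:5](=[O:6])[OH:4]`. O7 ends up in a three-membered ring. C10-O7 forms and C1-O7 forms, while C10-C1 drops to a single bond. O7-O6 breaks, O7-H7 breaks, and H7-O4 forms. In the drawn acid O6-C5 rises to a double bond and C5-O4 drops to a single bond.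

How high does the saddle point of this step lie? The question needs a convention: the level is ωB97M-V/def2-TZVP//B3LYP-D3(BJ)/def2-SVP in the gas phase and the energies are given in electronic energy, unless something else is named; a barrier is counted from the separated molecules. In that convention the calculation finds a 25.3 kcal/mol barrier in electronic energy above the separated molecules at ωB97M-V/def2-TZVP//B3LYP-D3(BJ)/def2-SVP in the gas phase.

What happens to this number when the vibrations are counted in? With the zero-point term the result is a 24.9 kcal/mol barrier in electronic energy with zero-point energy above the separated molecules at ωB97M-V/def2-TZVP//B3LYP-D3(BJ)/def2-SVP in the gas phase. The thermal terms then lead to a 25.0 kcal/mol barrier in enthalpy above the separated molecules at ωB97M-V/def2-TZVP//B3LYP-D3(BJ)/def2-SVP in the gas phase.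

What does the step to free energy do? The computed frequencies give a 35.4 kcal/mol barrier in free energy (harmonic, 1 atm) above the separated molecules at ωB97M-V/def2-TZVP//B3LYP-D3(BJ)/def2-SVP in the gas phase. As a shift, going from electronic energy to free energy (harmonic, 1 atm) at B3LYP-D3(BJ)/def2-SVP in the gas phase raises the barrier, counted from the separated molecules, by 10.1 kcal/mol.

How are the softest vibrations to be handled? In the treatment after Grimme, the entropy of every vibration is placed between that of a harmonic oscillator and that of a free rotor, nearer to the rotor the softer the vibration is, while zero-point energy and enthalpy remain harmonic. Handled this way, the same saddle point has a 37.2 kcal/mol barrier in free energy (low modes after Grimme, 1 atm) above the separated molecules at ωB97M-V/def2-TZVP//B3LYP-D3(BJ)/def2-SVP in the gas phase.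

What does the standard state change? With harmonic modes the value is a 33.5 kcal/mol barrier in free energy (harmonic, 1 M) above the separated molecules at ωB97M-V/def2-TZVP//B3LYP-D3(BJ)/def2-SVP in the gas phase. With the low modes treated after Grimme it is a 35.3 kcal/mol barrier in free energy (low modes after Grimme, 1 M) above the separated molecules at ωB97M-V/def2-TZVP//B3LYP-D3(BJ)/def2-SVP in the gas phase.

What do other levels of theory say about the same geometries? Side by side, with the saddle point and the minima on both sides kept as optimised at B3LYP-D3(BJ)/def2-SVP, the barrier in electronic energy above the separated molecules in the gas phase comes to 14.1 kcal/mol at B3LYP-D3(BJ)/def2-SVP, 15.4 kcal/mol at B3LYP-D3(BJ)/def2-TZVP, 27.4 kcal/mol at M06-2X/6-31G(d), 17.5 kcal/mol at PBE0-D3(BJ)/def2-SVP and 25.3 kcal/mol at ωB97M-V/def2-TZVP.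

How does each stand against the level of the geometry itself? For the wider basis, set against B3LYP-D3(BJ)/def2-SVP, B3LYP-D3(BJ)/def2-TZVP//B3LYP-D3(BJ)/def2-SVP raises the barrier, counted from the separated molecules, by 1.2 kcal/mol, both in electronic energy in the gas phase. For the next functional, set against B3LYP-D3(BJ)/def2-SVP, PBE0-D3(BJ)/def2-SVP//B3LYP-D3(BJ)/def2-SVP raises the barrier, counted from the separated molecules, by 3.4 kcal/mol, both in electronic energy in the gas phase. For the remaining one, set against B3LYP-D3(BJ)/def2-SVP, M06-2X/6-31G(d)//B3LYP-D3(BJ)/def2-SVP raises the barrier, counted from the separated molecules, by 13.3 kcal/mol, both in electronic energy in the gas phase.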